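`O=c1o[cH:2][c:7](C(F)(F)F)[cH:9][cH:8]1.CS[C:6]#[CH:1]`

Student: What does putting a methylthio group in place of a tert-butyl group on the alkyne do to its reaction with the trifluoromethyl ring?

Tutor: Start with what both reactions share. The ring partner is the same in both, `O=c1o[cH:2][c:7](C(F)(F)F)[cH:9][cH:8]1`: a six-membered ring holding one oxygen, with C2 bonded to that oxygen, C8 bonded to the carbonyl carbon, and a trifluoromethyl group on C7. The other partner is a terminal alkyne in both, with hydrogen on C1 and the varied group on C6. Here is the methylthio reaction as drawn: `O=c1o[cH:2][c:7](C(F)(F)F)[cH:9][cH:8]1.CS[C:6]#[CH:1]>>CS[C:6]1=[CH:1][C@H:8]2C(=O)O[C@@H:2]1[C:7](C(F)(F)F)=[CH:9]2`. Two bonds form, C8-C1 and C2-C6. In the product, C9-C7 rises to a double bond, C8-C9 drops to a single bond, C7-C2 drops to a single bond, and C1-C6 drops from a triple to a double bond. The tert-butyl reaction starts from the same ring and `C#CC(C)(C)C`, and it ends at `CC(C)(C)C1=C[C@@H]2C=C(C(F)(F)F)[C@H]1OC2=O`, with the same labels.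

The one change is the group on C6, and C6 is itself an atom that gains a bond, C2-C6. Its neighbour C1 gains the other new bond, C8-C1. That leaves several questions open. How high is the barrier for each member? At the transition state, how long is the new bond at C6, and how long is the new bond one atom further off? How far has each one come?

Before any number, one convention: unless something else is named, an energy here is an electronic energy at ωB97M-V/def2-TZVP on geometries from B3LYP-D3(BJ)/def2-SVP in the gas phase, and a barrier is counted from the separated molecules. On the barrier itself, going from the tert-butyl member to the methylthio member lowers the barrier in electronic energy above the separated molecules at ωB97M-V/def2-TZVP//B3LYP-D3(BJ)/def2-SVP in the gas phase by 2.3 kcal/mol, from 22.6 kcal/mol to 20.3 kcal/mol.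

Now look inside each transition state, beginning at the changed atom with C2-C6 and setting C8-C1 beside it. Take the methylthio structure: C8-C1 at the transition state of the methylthio member, 2.22 Å, and C2-C6, 2.24 Å, are about the same. Then the tert-butyl structure: C8-C1 at the transition state of the tert-butyl member, 2.25 Å, and C2-C6, 2.25 Å, are about the same.

How far has each bond come? For this question, by bond order is meant the Wiberg bond order in the IAO basis, at B3LYP-D3(BJ)/def2-SVP. At the transition state of the methylthio member, C8-C1 and C2-C6 are about equally far along. Turning to the other reaction, at the transition state of the tert-butyl member, C2-C6 and C8-C1 are about equally far along. Setting the two reactions side by side, the two members are about the same in the C8-C1 distance, the C2-C6 distance, the share of its change in bond order that C8-C1 has made and the share of its change in bond order that C2-C6 has made, all at the transition state.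

Where does the saddle point lie along the path? The transition state is early in both members.

What about the end of the step, with each product formed? Here the reaction energy in electronic energy between the separate, relaxed molecules of the two sides at ωB97M-V/def2-TZVP//B3LYP-D3(BJ)/def2-SVP in the gas phase for the methylthio member, -42.6 kcal/mol, is lower than that for the tert-butyl member, -41.4 kcal/mol.

One more look at the barrier, this time with the method that supplied the geometries: the barrier in electronic energy above the separated molecules at B3LYP-D3(BJ)/def2-SVP in the gas phase for the methylthio member, 15.8 kcal/mol, is lower than that for the tert-butyl member, 17.6 kcal/mol.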